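In `Clc1c[c:3](=[O:4])[nH:1]o1.[OH2:2]>>Clc1c[c:3]([OH:4])[n:1]o1.[OH2:2]`, two bonds have to break, H1-N1 and O2-H2, and two have to form, H1-O2 and O4-H2. C3-O4 drops to a single bond, and C3-N1 gains double-bond character. The water molecule gives H2 to O4 and receives H1 from N1. The five-membered ring of the reactant stays closed, and its chlorine stays in place. As drawn, from left to right, this step is a tautomerisation by a 1,3-proton shift over one relay molecule.

The drawing leaves the height of the saddle point between the two ends open. How high is that barrier? Is it one number, or several, once the kind of energy changes? How far does it move on the same geometries when the level of theory changes?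

An answer needs a convention: unless something else is named, barriers are counted from the separated molecules and given in electronic energy, in a conductor-like polarizable continuum model of water, at ωB97M-V/def2-TZVP//B3LYP-D3(BJ)/ma-def2-SVP (with p functions on hydrogen); the geometries were optimised in that medium too. The calculation gives a 10.1 kcal/mol barrier in electronic energy above the separated molecules at ωB97M-V/def2-TZVP//B3LYP-D3(BJ)/ma-def2-SVP (with p functions on hydrogen) in a conductor-like polarizable continuum model of water. This figure opens a ladder of energies, all of them belonging to one and the same saddle point. On the next rung, the saddle point has a 9.4 kcal/mol barrier in electronic energy with zero-point energy above the separated molecules at ωB97M-V/def2-TZVP//B3LYP-D3(BJ)/ma-def2-SVP (with p functions on hydrogen) in a conductor-like polarizable continuum model of water. The rung above that one carries an 8.0 kcal/mol barrier in enthalpy above the separated molecules at ωB97M-V/def2-TZVP//B3LYP-D3(BJ)/ma-def2-SVP (with p functions on hydrogen) in a conductor-like polarizable continuum model of water.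

The next rung is the quantity that enters the rate constant of transition state theory, a difference between the saddle point and the reactants that holds at a stated temperature and standard state.

For this saddle point the calculation places an 18.8 kcal/mol barrier in free energy (harmonic, 1 atm) above the separated molecules at ωB97M-V/def2-TZVP//B3LYP-D3(BJ)/ma-def2-SVP (with p functions on hydrogen) in a conductor-like polarizable continuum model of water. Expressed as a shift, the barrier, counted from the separated molecules, rises by 8.7 kcal/mol when free energy (harmonic, 1 atm) takes the place of electronic energy at B3LYP-D3(BJ)/ma-def2-SVP (with p functions on hydrogen) in a conductor-like polarizable continuum model of water. A change in the treatment of the low modes leads to a 19.2 kcal/mol barrier in free energy (low modes after Grimme, 1 atm) above the separated molecules at ωB97M-V/def2-TZVP//B3LYP-D3(BJ)/ma-def2-SVP (with p functions on hydrogen) in a conductor-like polarizable continuum model of water. A change of standard state, with the harmonic treatment kept, leads to a 16.9 kcal/mol barrier in free energy (harmonic, 1 M) above the separated molecules at ωB97M-V/def2-TZVP//B3LYP-D3(BJ)/ma-def2-SVP (with p functions on hydrogen) in a conductor-like polarizable continuum model of water. With both changes made, the saddle point has a 17.3 kcal/mol barrier in free energy (low modes after Grimme, 1 M) above the separated molecules at ωB97M-V/def2-TZVP//B3LYP-D3(BJ)/ma-def2-SVP (with p functions on hydrogen) in a conductor-like polarizable continuum model of water.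

The question now turns from the kind of energy to the level of theory, with the geometries held fixed and the energy electronic once again. The barrier in electronic energy above the separated molecules in a conductor-like polarizable continuum model of water, always with the saddle point and the minima on both sides as optimised at B3LYP-D3(BJ)/ma-def2-SVP (with p functions on hydrogen), comes to 9.2 kcal/mol at B3LYP-D3(BJ)/ma-def2-SVP (with p functions on hydrogen), 8.7 kcal/mol at M06-2X/def2-TZVP, 11.8 kcal/mol at ωB97X-D/def2-TZVP and 10.1 kcal/mol at ωB97M-V/def2-TZVP.

What remains is where the step leads. The step has a reaction energy that comes to -1.5 kcal/mol in electronic energy between the minima at the two ends of the path at B3LYP-D3(BJ)/ma-def2-SVP (with p functions on hydrogen) in a conductor-like polarizable continuum model of water. It also has a reaction energy that comes to -3.5 kcal/mol in electronic energy between the minima at the two ends of the path at ωB97M-V/def2-TZVP//B3LYP-D3(BJ)/ma-def2-SVP (with p functions on hydrogen) in a conductor-like polarizable continuum model of water.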